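To get from left to right in `CC[C:5]#[N+:6][O-:8].CS(=O)(=O)[C:1](C)=[CH2:9]>>CC[C:5]1=[N:6][O:8][C@@:1](C)(S(C)(=O)=O)[CH2:9]1`, two bonds have to be made: C5-C9 and O8-C1. C9-C1 drops to a single bond. C5 and N6 are triple-bonded on the left and double-bonded on the right. C1 carries a methyl group and a methylsulfonyl group, and C5 carries an ethyl group. The product has a five-membered ring. As drawn, from left to right, this step is a 1,3-dipolar cycloaddition of a nitrile oxide to an alkene.

At the saddle point the reacting atoms form a ring of five atoms. That saddle point and the minima on both sides were optimised at B3LYP-D3(BJ)/def2-SVP in gas phase, and every other level here is a single point on those geometries. Which way does the barrier shift with each change of level, and by how much? How high is the barrier at each level? What does each level give for the reaction energy?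

Unless something else is named, barriers are counted from the separated molecules and given in electronic energy, in the gas phase, at B3LYP-D3(BJ)/def2-SVP.

Begin with the two levels that share a basis set. In electronic energy in the gas phase, the change from B3LYP-D3(BJ)/def2-SVP to B3LYP/6-31G(d)//B3LYP-D3(BJ)/def2-SVP raises the barrier, counted from the separated molecules, by 7.8 kcal/mol. For the second level on that basis set, in electronic energy in the gas phase, the change from B3LYP-D3(BJ)/def2-SVP to B3LYP-D3(BJ)/6-31G(d)//B3LYP-D3(BJ)/def2-SVP moves the barrier, counted from the separated molecules, by 0.5 kcal/mol: the two values count as about the same. Two further levels share one functional, each with a basis set of its own. With the first of these, in electronic energy in the gas phase, the change from B3LYP-D3(BJ)/def2-SVP to ωB97X-D/6-311+G(d,p)//B3LYP-D3(BJ)/def2-SVP raises the barrier, counted from the separated molecules, by 6.0 kcal/mol. With the second, in electronic energy in the gas phase, the change from B3LYP-D3(BJ)/def2-SVP to ωB97X-D/def2-TZVP//B3LYP-D3(BJ)/def2-SVP raises the barrier, counted from the separated molecules, by 8.6 kcal/mol. The last level in the row has a functional of its own, and in electronic energy in the gas phase, the change from B3LYP-D3(BJ)/def2-SVP to ωB97M-V/def2-TZVP//B3LYP-D3(BJ)/def2-SVP raises the barrier, counted from the separated molecules, by 5.9 kcal/mol.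

Now the barriers themselves, in the same order. The starting point is a barrier that comes to 4.2 kcal/mol above the separated molecules, in electronic energy at B3LYP-D3(BJ)/def2-SVP in the gas phase. The calculation then gives a barrier that comes to 12.0 kcal/mol above the separated molecules, in electronic energy at B3LYP/6-31G(d)//B3LYP-D3(BJ)/def2-SVP in the gas phase. Next comes a barrier that comes to 3.7 kcal/mol above the separated molecules, in electronic energy at B3LYP-D3(BJ)/6-31G(d)//B3LYP-D3(BJ)/def2-SVP in the gas phase. The pair with the shared functional opens with a barrier that comes to 10.2 kcal/mol above the separated molecules, in electronic energy at ωB97X-D/6-311+G(d,p)//B3LYP-D3(BJ)/def2-SVP in the gas phase. Its partner has a barrier that comes to 12.8 kcal/mol above the separated molecules, in electronic energy at ωB97X-D/def2-TZVP//B3LYP-D3(BJ)/def2-SVP in the gas phase. The row closes with a barrier that comes to 10.1 kcal/mol above the separated molecules, in electronic energy at ωB97M-V/def2-TZVP//B3LYP-D3(BJ)/def2-SVP in the gas phase.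

The other end of the path is the ring product, set against the two starting molecules. Here the starting point is a reaction energy that comes to -49.2 kcal/mol between the separate, relaxed molecules of the two sides, in electronic energy at B3LYP-D3(BJ)/def2-SVP in the gas phase. The next level in the row has a reaction energy that comes to -43.2 kcal/mol between the separate, relaxed molecules of the two sides, in electronic energy at B3LYP/6-31G(d)//B3LYP-D3(BJ)/def2-SVP in the gas phase. After it stands a reaction energy that comes to -51.4 kcal/mol between the separate, relaxed molecules of the two sides, in electronic energy at B3LYP-D3(BJ)/6-31G(d)//B3LYP-D3(BJ)/def2-SVP in the gas phase. The pair with the shared functional has a reaction energy that comes to -51.0 kcal/mol between the separate, relaxed molecules of the two sides, in electronic energy at ωB97X-D/6-311+G(d,p)//B3LYP-D3(BJ)/def2-SVP in the gas phase. Its partner comes out with a reaction energy that comes to -47.3 kcal/mol between the separate, relaxed molecules of the two sides, in electronic energy at ωB97X-D/def2-TZVP//B3LYP-D3(BJ)/def2-SVP in the gas phase. The last entry is a reaction energy that comes to -52.6 kcal/mol between the separate, relaxed molecules of the two sides, in electronic energy at ωB97M-V/def2-TZVP//B3LYP-D3(BJ)/def2-SVP in the gas phase.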